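`[CH3:1][OH:7].C1CC1[N:3]=[CH2:4]>>[CH2:1]=[O:7].C1CC1[NH:3][CH3:4]`

`[CH3:1][OH:7].Fc1ccccc1[N:3]=[CH2:4]>>[CH2:1]=[O:7].Fc1ccccc1[NH:3][CH3:4]`

Read from left to right, both reactions drawn here are of one class: each is an uncatalysed transfer of two hydrogens from an alcohol to an imine.

The alcohol is methanol in both reactions: its carbon C1 carries H1, and its oxygen O7 carries H7. Both imines also share one reacting unit, a terminal methylene carbon C4 doubly bonded to the nitrogen N3. The labels and the bond changes are the same for both members. Two bonds form and two break: H1-C1 breaks and H1-C4 forms, while O7-H7 breaks and H7-N3 forms. In the same step, C1-O7 rises to a double bond and C4-N3 drops to a single bond. The one group that is changed stands directly on N3, an atom that gains a bond. In the cyclopropyl member, N3 is attached to one carbon of a three-membered ring of carbon atoms. In the 2-fluorophenyl member, N3 is attached to one carbon of a benzene ring, and fluorine sits on the adjacent ring carbon. Each reaction gives formaldehyde, which contains C1 and O7. Each also gives a secondary amine: N3 bears the former H7, the unchanged group from its imine and a methyl group made up of C4 and the former H1.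

At 1.0 kcal/mol or less a gap counts as too close to call; one set of geometries, from B3LYP-D3(BJ)/def2-SVP, serves both kinds of energy, and the harmonic frequencies come from there too; the level and the medium stay the same throughout: B3LYP-D3(BJ)/def2-SVP, in the gas phase; either member's barrier starts from the separated molecules; 298.15 K and 1 atm, ideal gas, are the conditions of the free energies; from two separated molecules a barrier in free energy also counts the free motion that is lost when the two move as one at the saddle point, which the electronic energy leaves out. The barriers in electronic energy are 20.8 kcal/mol for the cyclopropyl member and 16.8 kcal/mol for the 2-fluorophenyl member: the two lie 4.0 kcal/mol apart, and the 2-fluorophenyl member has the lower barrier. In free energy the calculation gives 30.9 kcal/mol for the cyclopropyl member and 27.3 kcal/mol for the 2-fluorophenyl member; between the two lies a gap of 3.6 kcal/mol, the 2-fluorophenyl member being the lower. From electronic energy to free energy the cyclopropyl member's barrier moves by +10.1 kcal/mol and the 2-fluorophenyl member's by +10.5 kcal/mol; with its sign, as the 2-fluorophenyl member's barrier less the cyclopropyl member's, the gap reads -4.0 kcal/mol and then -3.6 kcal/mol: a move of 0.4 kcal/mol. Taking the counted pairs of the class together, 192 pairs of 189 reactions, the median size of a barrier's move is 10.4 kcal/mol, that of a gap's move 0.4 kcal/mol; 1.0 kcal/mol or less is the move of eight gaps in ten; of the 103 pairs with a called gap in electronic energy the order is the same in free energy for 88, the other way round for none and too close to call for 15; this pair is one of those counted. With a further pair of the class in view, carry the gap over from electronic energy to free energy unchanged and allow 1.0 kcal/mol, which covers eight cases of ten; against a gap's 0.4 kcal/mol, a barrier's own median move is 10.4 kcal/mol: twice as much or more; what is counted is what the change of the kind of energy does to a pair's gap, not the error of the harmonic treatment. This pair's gap moves by 0.4 kcal/mol, within the allowance of 1.0 kcal/mol; the 2-fluorophenyl member has the lower barrier in electronic energy and in free energy alike: the order holds.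

How often such an estimate holds was counted on some computed cases of the class; for further cases it may hold less often.

Outside that comparison, on the same geometries, the more reliable ωB97M-V/def2-TZVP gives electronic barriers of 32.1 kcal/mol for the cyclopropyl member and 28.1 kcal/mol for the 2-fluorophenyl member.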